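`COC[C@:4]1(C)[CH:5]=[CH:2][CH2:8][S:3]1(=O)=O`

Both reactants are five-membered rings of four carbons and one sulfur, with two oxygens on the sulfur and one carbon-carbon double bond in the ring. The bond changes are the same in the two reactions: C4-S3 and C8-S3 break, sulfur dioxide leaves, C4-C5 rises to a double bond, C2-C8 rises to a double bond, and C5-C2 drops to a single bond, as in `COC[C@:4]1(C)[CH:5]=[CH:2][CH2:8][S:3]1(=O)=O>>COC/[C:4](C)=[CH:5]/[CH:2]=[CH2:8].O=[S:3]=O`. C4 carries a methyl group in both reactants, and C8 is a methylene end with no substituent.

One group differs, the second one on C4: methoxymethyl in `COC[C@:4]1(C)[CH:5]=[CH:2][CH2:8][S:3]1(=O)=O` and isobutyl in `CC(C)C[C@@:4]1(C)[CH:5]=[CH:2][CH2:8][S:3]1(=O)=O`. C4 loses its bond to S3 in the reaction, and the change therefore sits directly on a reacting atom. What does this group do to the barrier? And what does it do to each of the two breaking bonds, the one at the substituted carbon and the one at the methylene end?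

The level is ωB97M-V/def2-TZVP//B3LYP-D3(BJ)/def2-SVP in the gas phase and the energies are given in electronic energy, unless something else is named; a barrier is counted from the reactant at its lowest located minimum. In the calculation, going from the isobutyl member to the methoxymethyl member raises the barrier in electronic energy above the reactant at its lowest located minimum at ωB97M-V/def2-TZVP//B3LYP-D3(BJ)/def2-SVP in the gas phase by 1.5 kcal/mol, from 36.0 kcal/mol to 37.5 kcal/mol.

Next come the two transition states. Bond orders are Wiberg bond orders in the IAO basis and charges are IAO charges, at B3LYP-D3(BJ)/def2-SVP. The group stands on C4. The bond to ask about next is C4-S3. C4-S3 at the transition state of the methoxymethyl member, 2.36 Å, is shorter than that bond at the transition state of the isobutyl member, 2.53 Å. What of the bond at the other end of the sulfur, at the methylene carbon? C8-S3 at the transition state of the isobutyl member, 2.18 Å, is shorter than that bond at the transition state of the methoxymethyl member, 2.37 Å.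

How do the two breaking bonds compare inside each member? In the isobutyl member, C4-S3 at the transition state of the isobutyl member, 2.53 Å, is longer than C8-S3, 2.18 Å, and C4-S3 is further along than C8-S3 at the transition state of the isobutyl member. In the methoxymethyl member, C4-S3 at the transition state of the methoxymethyl member, 2.36 Å, and C8-S3, 2.37 Å, are about the same. Where does each saddle point stand on the path between reactant and products? The transition state is central in both members.

What charge sits on the two atoms of C4-S3? The charge on C4 at the transition state of the methoxymethyl member, 0.00 e, is more negative than that at the transition state of the isobutyl member, 0.04 e, and the charge on S3 at the transition state of the isobutyl member, 1.48 e, and that at the transition state of the methoxymethyl member, 1.49 e, are about the same.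

On the product side stand the open-chain diene and sulfur dioxide. The reaction energy in electronic energy between the separate, relaxed molecules of the two sides at ωB97M-V/def2-TZVP//B3LYP-D3(BJ)/def2-SVP in the gas phase for the methoxymethyl member, 17.7 kcal/mol, is higher than that for the isobutyl member, 15.9 kcal/mol. Alongside these energies, the barrier in electronic energy above the reactant at its lowest located minimum at B3LYP-D3(BJ)/def2-SVP in the gas phase for the isobutyl member, 22.5 kcal/mol, is lower than that for the methoxymethyl member, 23.8 kcal/mol.

Does the barrier go along with the C8-S3 distance at the transition state?

In this pair the lower barrier in electronic energy above the reactant at its lowest located minimum at ωB97M-V/def2-TZVP//B3LYP-D3(BJ)/def2-SVP in the gas phase goes with the shorter C8-S3 distance at the transition state.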